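A forecaster handed `C/[N+:9]([CH2-:2])=[CH:6]/[C:3](C)=[O:8].COC(=O)O[CH:1]=[CH2:10]>>COC(=O)O[C@@H:1]1[CH2:2][N:9](C)[C@H:6]([C:3](C)=[O:8])[CH2:10]1` would go straight to the acetyl group on C6. As drawn, from left to right, this step is a 1,3-dipolar cycloaddition of an azomethine ylide to an alkene. Partner A is `[CH2-:2]/[N+:9](C)=[CH:6]\[C:3](C)=[O:8]`, which bears C2, C3, C6, O8 and N9, and partner B is `[CH2:10]=[CH:1]OC(=O)OC`, which bears C1 and C10. In partner A, N9 stands between C2 and C6 and bears a methyl group, with a formal positive charge on N9 and a formal negative charge on C2. The acetyl group on C6 holds the carbonyl C3-O8. In partner B, C1 bears the methoxycarbonyloxy group, and C10 is a bare methylene end. The bonds C6-C10 and C2-C1 form, and C10-C1 and C6-N9 drop to single bonds. The product is a five-membered ring with one nitrogen atom.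

The forecaster reasoned that the acetyl group would spread the negative charge of the ylide and make it less reactive. The oxygen on C1 was thought to activate the alkene only weakly, so the frontier-orbital match should be weak as well. The forecaster inferred a figure for the barrier from these two points, and it expected the step to stay accessible. The forecaster reasoned that the oxygen on C1 would also polarise the double bond and leave C10 the more accessible and softer end. C1 was expected to be the more hindered end, since it bears the oxygen. The forecaster expected C6-C10 to be clearly shorter than C2-C1 at the transition state. The forecaster pictured both forming bonds as still long and the reacting carbons as only partly pyramidal, and it concluded that the transition state would be early.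

The calculation locates a saddle point with a single imaginary frequency of 388i cm-1, and the path has a single stage. This structure is exo, with the methoxycarbonyloxy group as reference, and the carbonyl C3-O8 is turned s-cis to the reacting C6-N9 double bond beside it. Geometry comes next, beginning with the bond at the bare methylene end. The optimised structure has a C6-C10 distance of 2.45 Å at the transition state. The forecast of 2.18 Å for C6-C10 was 0.27 Å too short. The other forming bond shows a C2-C1 distance of 2.23 Å. The forecast of 2.45 Å for C2-C1 was 0.22 Å too long. At the close of the path the ring holds a C6-C10 distance of 1.56 Å at the product end of the path and a C2-C1 distance of 1.56 Å.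

Bond orders carry the question of progress further. Charges are IAO charges and bond orders are Wiberg bond orders in the IAO basis, at B3LYP-D3(BJ)/def2-SVP. The forming bonds show a C6-C10 bond order of 0.26 at the transition state and a C2-C1 bond order of 0.35. Within partner A the saddle point has a C2-N9 bond order of 1.34, a C6-C3 bond order of 1.14 and a C3-O8 bond order of 1.70. The two alkene carbons of partner B have a C10-C1 bond order of 1.55. Expressed as progress, C6-C10 stands at 27% of its change in bond order, and C2-C1 stands at 36% of its change in bond order. The two forming bonds have made 32% of their change in bond order on average. The blind forecast that the transition state would be early holds: the transition state is early.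

The charge shift between the two molecules comes next: partner A has given up 0.09 e of charge at the transition state, and partner B has taken up 0.09 e of charge at the transition state. For the energies of this step, unless the sentence names something else, read every energy as electronic energy at ωB97M-V/def2-TZVP on geometries from B3LYP-D3(BJ)/def2-SVP in the gas phase and every barrier as measured from the separated molecules. Partner A enters the saddle point with an electronic distortion energy of partner A of 11.6 kcal/mol at B3LYP-D3(BJ)/def2-SVP in the gas phase. Partner B enters it with an electronic distortion energy of partner B of 8.5 kcal/mol at B3LYP-D3(BJ)/def2-SVP in the gas phase. Against these stands an electronic interaction energy of -18.0 kcal/mol between the two distorted partners at the transition state at B3LYP-D3(BJ)/def2-SVP in the gas phase. The step as a whole has a reaction energy of -58.7 kcal/mol between the separate, relaxed molecules of the two sides, in electronic energy at ωB97M-V/def2-TZVP//B3LYP-D3(BJ)/def2-SVP in the gas phase. One value for the climb is a 2.0 kcal/mol barrier above the separated molecules, in electronic energy at B3LYP-D3(BJ)/def2-SVP in the gas phase. The climb to the saddle point comes to a 5.9 kcal/mol barrier above the separated molecules, in electronic energy at ωB97M-V/def2-TZVP//B3LYP-D3(BJ)/def2-SVP in the gas phase. The blind forecast of 14.0 kcal/mol for the barrier in electronic energy above the separated molecules at ωB97M-V/def2-TZVP//B3LYP-D3(BJ)/def2-SVP in the gas phase was 8.1 kcal/mol too high.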